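How high is the barrier for this step, and what does its transition state look like: `C[C:4](=O)[O:9]/[C:6](C)=[CH:2]\[C:3](c1ccc(F)cc1)=[O:1]>>C[C:4](=O)[O:1]/[C:3](c1ccc(F)cc1)=[CH:2]\[C:6](C)=[O:9]`?

The forecaster pictured C4 roughly midway between the two oxygens, with the atoms of the chain closing a cyclic arrangement around it. C4 should become nearly tetrahedral there.

Now read the drawing with that picture in mind. In the reactant the acetyl group sits on O9, and O9 is bonded to C6, which carries a methyl group. C6 is double-bonded to C2, C2 is joined to C3, and C3 carries the fluorophenyl ring and the ketone oxygen O1. As drawn, O1-C4 forms and O9-C4 breaks. Along the chain, C6-O9 rises to a double bond, C2-C6 drops to a single bond, C3-C2 rises to a double bond and O1-C3 drops to a single bond.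

As drawn, from left to right, this step is a 1,5-shift of an acyl group between the two oxygens of an enol ester of a 1,3-dicarbonyl compound.

Let us take the forecaster's reasoning in order. The forecaster reasoned that an oxygen lone pair should reach the carbonyl carbon easily. Bending C4 out of its flat shape should cost something, and the ester group should give up some of its stabilization. The forecaster reasoned that the barrier should reflect both the easy approach and these costs.

The forecaster judged the two ends nearly equal in energy, since the methyl and aryl groups would only exchange roles. With neither side strongly favoured, the transition state should sit near the middle of the path. O1-C4 and O9-C4 should be close in length, both stretched beyond a normal single bond. The forecaster argued that O9-C4 should be slightly the shorter of the two, because part of the enol ester conjugation should still be intact when C4 starts to bend toward O1.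

Now to the calculation. Barriers are counted from the minimum at the reactant end of the path; unless something else is named they are given in electronic energy, in the gas phase, at ωB97M-V/def2-TZVP//B3LYP-D3(BJ)/def2-SVP. The path runs in one stage. The step as drawn has a 0.5 kcal/mol reaction energy in electronic energy between the minima at the two ends of the path at ωB97M-V/def2-TZVP//B3LYP-D3(BJ)/def2-SVP in the gas phase. For the climb, the calculation arrives at a barrier of 13.7 kcal/mol in electronic energy above the minimum at the reactant end of the path at ωB97M-V/def2-TZVP//B3LYP-D3(BJ)/def2-SVP in the gas phase. The blind forecast of 27.0 kcal/mol for the barrier in electronic energy above the minimum at the reactant end of the path at ωB97M-V/def2-TZVP//B3LYP-D3(BJ)/def2-SVP in the gas phase lies 13.3 kcal/mol over the calculated value.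

Next come the two carbon-oxygen bonds that carry the acetyl group across. The end structures have O9-C4 measuring 1.39 Å at the reactant end of the path and O1-C4 measuring 1.39 Å at the product end of the path. At the saddle point the optimised structure has O1-C4 measuring 1.73 Å at the transition state. The forecast of 1.92 Å for O1-C4 is 0.19 Å longer than the calculated value. On the side of the departing oxygen stands O9-C4 measuring 1.74 Å. The forecast of 1.87 Å for O9-C4 is 0.13 Å longer than the calculated value and counts as a hit. O1-C4 at the transition state, 1.73 Å, and O9-C4, 1.74 Å, are about the same.

How far has each bond come at that point? The bond orders are of Wiberg's kind, in the IAO basis and the charges are IAO charges, at B3LYP-D3(BJ)/def2-SVP. The two bonds to C4 appear as O1-C4 with a bond order of 0.48 at the transition state and O9-C4 with a bond order of 0.47. The chain between the oxygens carries C3-C2 with a bond order of 1.34 and C2-C6 with a bond order of 1.36. The bonds from that chain to the oxygens show C6-O9 with a bond order of 1.40 and O1-C3 with a bond order of 1.37.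

Look at the charges as well. The two oxygens start with a charge of -0.45 e on O1 at the reactant end of the path and a charge of -0.33 e on O9. The saddle point gives them a charge of -0.40 e on O1 at the transition state and a charge of -0.39 e on O9. C4 itself goes from a charge of 0.54 e on C4 at the reactant end of the path to a charge of 0.55 e on C4 at the transition state.

Finally, the position of the saddle point on the path. Along the path O9-C4 and O1-C4 change together. In terms of progress, O1-C4 stands at 49% of its change in bond order at the transition state, and O9-C4 stands at 52% of its change in bond order. The two forming and breaking bonds have made 51% of their change in bond order on average. The calculation assigns a synchronicity of 0.97 at the transition state. The blind forecast that the transition state would be central holds: the transition state is central.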